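`[Pd+:2]<-1(<-[P:4](C)(CCC[P:1]1(C)C)C)[CH2:3][CH2:6]c1cc(sc1Cl)C(=O)CSc1nc(c(C(=O)OCC)cn1)N`

What stays the same on both sides of the step is the whole far arm of the substrate. A thiophene carries chlorine on one ring carbon next to sulfur and a ketone on the other carbon next to sulfur. From the ketone a methylene leads to a thioether sulfur, and that sulfur sits on a pyrimidine with an amino group and an ethyl ester on neighbouring ring carbons. The chelate ring formed by P1, P4 and Pd2 also stays intact. All the change lies at the two-carbon end of the arm, where it meets the metal. The step reads as follows: `[Pd+:2]<-1(<-[P:4](C)(CCC[P:1]1(C)C)C)[CH2:3][CH2:6]c1cc(sc1Cl)C(=O)CSc1nc(c(C(=O)OCC)cn1)N>>[PdH+:2]<-1<-2(<-[P:4](C)(CCC[P:1]1(C)C)C)<-[CH:6](c1cc(C(CSc3ncc(C(=O)OCC)c(N)n3)=O)sc1Cl)=[CH2:3]2`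

The change drawn is a beta-hydride elimination at cationic palladium. In the starting complex Pd2 bears bis(dimethylphosphino)propane. Behind both energies and geometries stands a neural network potential, OrbMol v2. On the organic side, C3 sits on Pd2, and its neighbour C6 carries H6 and the thiophene. In the drawing Pd2-H6 forms while C6-H6 breaks; C6 joins Pd2 as part of the bound alkene.

Does H6 already touch the metal before the step begins? The drawing omits it, but at the start H6 and C6 are already held by Pd2, an agostic contact. Which atoms face each other across Pd2, and did other arrangements enter the calculation? At the start C3 stands across Pd2 from P4, at the end the former H6 from P1; forms with the ligands rearranged were left out. How is the charge of the complex treated? The system bears one positive charge overall, and no counterion was included.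

Three points frame the account, and the contacts around Pd2 carry it at each of them. Follow H6 first. C6-H6 is 1.19 Å at the start and 1.67 Å at the saddle point. Pd2-H6 is 1.60 Å at the saddle and 1.57 Å at the end. At the transition state the angle C6-H6-Pd2 is 89°, at the end 70°. The carbon pair comes next. Pd2-C6 passes from 2.35 Å at the start to 2.29 Å at the saddle point. Pd2-C3 is 2.04 Å at the start, 2.14 Å in the transition state and 2.30 Å at the end. At the start C3-C6 is 1.50 Å, at the transition state 1.41 Å, at the end 1.36 Å. The phosphorus atoms complete the geometry. At the start Pd2-P4 is 2.36 Å, at the transition state 2.30 Å, at the end 2.25 Å. Pd2-P1 is 2.25 Å at the start, 2.33 Å at the transition state and 2.37 Å at the end.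

The energies need their footing stated before they are read. OrbMol v2 aims to copy ωB97M-V/def2-TZVPD; a small network taught at that level on like steps corrected the electronic energies. Zero-point energy is left out of the electronic energies, and a hydrogen moves in this step. Barriers count from the first minimum, in gas-phase electronic energy. The step needs a climb of 4.3 kcal/mol to the saddle point. The path was followed from a single starting conformer. The end lies at 0.5 kcal/mol against the start, which counts as level. The other steps of the cycle were not computed.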